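`CO[CH:1]1[CH2:5][O:8][CH2:7]1`

The problem. A four-membered ring with one oxygen, bearing a methoxy group on C1, falls apart into two molecules: `CO[CH:1]1[CH2:5][O:8][CH2:7]1>>CO[CH:1]=[CH2:7].[O:8]=[CH2:5]`. How high is the barrier of this step, and what is its reaction energy? The convention of the answer is this one.

The data set of Grambow, Pattanaik and Green reports no path followed down from this saddle point; it checked that the motion of the imaginary mode fits the bonds that change. The saddle point and the energies at ωB97X-D3/def2-TZVP are the set's: electronic energies in the gas phase, each side as the set optimised it, the molecules of a side together as one complex. Ours, at B3LYP-D3(BJ)/def2-SVP on the set's geometries, are the bond orders (Wiberg, IAO basis), the IAO charges and any energy named at that level.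

Which bonds change? In the reactant `CO[CH:1]1[CH2:5][O:8][CH2:7]1` the ring runs C1, C5, O8, C7 and closes again at C1. In the products C1 keeps C7 and the methoxy group, and C5 keeps O8. C1-C5 breaks and O8-C7 breaks. C1-C7 rises to a double bond, and so does C5-O8. All four reacting atoms are the ring itself, so the transition state is a ring of four atoms.

What would one expect of the two breaking bonds? The forecaster reasoned that a ring of four atoms with four electrons should open unevenly. It reasoned that breaking C1-C5 would put radical character on two carbons that each have an oxygen neighbour to steady them. It thought that breaking O8-C7 would leave an oxygen radical and an unsupported methylene radical. It therefore expected C1-C5 to be the more stretched of the two.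

How long are they at the saddle point? For the carbon-carbon bond the calculation gives a C1-C5 distance of 1.54 Å in the reactant and a C1-C5 distance of 1.88 Å at the transition state. For the carbon-oxygen bond it gives an O8-C7 distance of 1.44 Å in the reactant and an O8-C7 distance of 2.00 Å at the transition state. On the carbon-carbon bond: the forecast of 2.25 Å for C1-C5 was 0.37 Å too long. On the carbon-oxygen bond: the forecast of 1.95 Å for O8-C7 was 0.05 Å too short, which counts as a hit. In bond orders, the bond order of C1-C5 at the transition state, 0.45, is larger than that of O8-C7, 0.26. The guess that C1-C5 would be the more stretched of the two did not hold.

How high should the barrier be? The forecaster argued that the methoxy group would steady the character developing at C1. It thought that two sigma bonds would be given up for only a partial return from the new pi bonds.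

The calculation gives a barrier of 73.9 kcal/mol above the reactant. On the barrier: the blind forecast of 58.0 kcal/mol for the barrier was 15.9 kcal/mol too low.

What of the two sides? The calculation gives a reaction energy that comes to 7.6 kcal/mol. The way back has a reverse barrier above the products' complex that comes to 66.3 kcal/mol.

The answer: a barrier of 73.9 kcal/mol above the reactant at ωB97X-D3/def2-TZVP; a reaction energy of 7.6 kcal/mol at ωB97X-D3/def2-TZVP.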